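`C[N+:8](C)([C@H:4](c1cc(F)cc(F)c1)[CH:2]=[CH2:7])[O-:5]>>C[N:8](C)[O:5][CH2:7]/[CH:2]=[CH:4]/c1cc(F)cc(F)c1`

`CC(C)[C@H:4]([CH:2]=[CH2:7])[N+:8](C)(C)[O-:5]>>CC(C)/[CH:4]=[CH:2]/[CH2:7][O:5][N:8](C)C`

The two reactions drawn here belong to one class: read from left to right, each is a [2,3]-Meisenheimer rearrangement of an allylic amine oxide.

The single change between the two structures lies on C4: the 3,5-difluorophenyl member carries a 3,5-difluorophenyl ring there, and the isopropyl member carries an isopropyl group. All other atoms of the two reactants are drawn alike. In each reactant, N8 bears the formal positive charge and holds two methyl groups, the oxygen O5 with its formal negative charge, and C4. Besides the changed group, C4 bears one hydrogen and the vinyl carbon C2, and C2 is double-bonded to the terminal methylene carbon C7. The reacting atoms thus form the chain O5, N8, C4, C2, C7. In both members one bond forms and one breaks: C7-O5 forms and C4-N8 breaks. In the same step, C2-C4 rises to a double bond and C7-C2 drops to a single bond. The changed group sits directly on C4, an atom that loses its bond to N8 and becomes one end of the new double bond. In each product, O5 links the dimethylamino nitrogen N8 to the methylene carbon C7, both formal charges are gone, and the double bond between C2 and C4 is drawn trans, with the changed group still on C4.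

The two barriers have the same kind of zero: the reactant at its lowest located minimum; both media use one set of geometries, optimised in the gas phase; no lower barrier is named where the two lie within 1.0 kcal/mol; all barriers here are electronic energies from one level, B3LYP-D3(BJ)/def2-SVP.

In the gas phase one finds a barrier of 6.1 kcal/mol for the 3,5-difluorophenyl member and of 10.8 kcal/mol for the isopropyl member; the gap is 4.7 kcal/mol, and the lower barrier is the 3,5-difluorophenyl member's.

The barriers in a conductor-like polarizable continuum model of acetonitrile are 8.1 kcal/mol for the 3,5-difluorophenyl member and 13.9 kcal/mol for the isopropyl member: the 3,5-difluorophenyl member has the lower barrier, by 5.8 kcal/mol.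

The change from the gas phase to the conductor-like model of acetonitrile moves the 3,5-difluorophenyl member's barrier by +2.0 kcal/mol and the isopropyl member's by +3.1 kcal/mol; the gap, the isopropyl member's barrier less the 3,5-difluorophenyl member's, goes from +4.7 kcal/mol to +5.8 kcal/mol: a move of 1.1 kcal/mol.

With 128 pairs of 81 reactions of this class counted, a barrier's move has a median size of 4.5 kcal/mol, a gap's move one of 0.8 kcal/mol, and eight of ten gaps move by no more than 1.3 kcal/mol; of the 64 pairs whose gap is called in the gas phase, the order in the conductor-like model of acetonitrile is the same in 56, the reverse in none and too close to call in 8; this pair is one of those counted.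

Where a further pair of the class comes in, take the gap in the gas phase as the estimate of the gap in the conductor-like model of acetonitrile, usually to within 1.3 kcal/mol; against a gap's 0.8 kcal/mol, a barrier's own median move is 4.5 kcal/mol: twice as much or more; these numbers are on the change of medium alone, not on how true the continuum model is.

Here the gap moves by 1.1 kcal/mol, which is within the allowance of 1.3 kcal/mol; and the order stands: the lower barrier is the 3,5-difluorophenyl member's in the gas phase and in the conductor-like model of acetonitrile.

How often such an estimate holds was counted on some computed cases of the class; for further cases it may hold less often.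

The gas-phase barriers are better taken from ωB97M-V/def2-TZVP, which on the same geometries gives 14.4 kcal/mol for the 3,5-difluorophenyl member and 20.1 kcal/mol for the isopropyl member.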